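Two bonds have to be made and none broken outright in `Fc1ccc([C:9]#[N+:5][CH2-:2])cc1.C=[C:6]=[CH2:3]>>C=[C:6]1[CH2:2][N:5]=[C:9](c2ccc(F)cc2)[CH2:3]1`: C9-C3 forms and C2-C6 forms. The step drawn here, read from left to right, is a 1,3-dipolar cycloaddition of a nitrile ylide to an alkene. The nitrile ylide `[CH2-:2][N+:5]#[C:9]c1ccc(F)cc1` is a chain of three atoms, C9, N5 and C2. C9 carries a phenyl ring with fluorine para to it and is triply bonded to N5, which bears the formal positive charge. C2 is a methylene end with the formal negative charge, singly bonded to N5. The alkene `C=[C:6]=[CH2:3]` is allene, three carbons joined by two double bonds: C6 is the middle carbon, C3 is one methylene end, and the other methylene end bears no label. C3-C6 drops to a single bond. In the product `C=[C:6]1[CH2:2][N:5]=[C:9](c2ccc(F)cc2)[CH2:3]1`, C9 and N5 are joined by a double bond, and the formal charges are gone. C2, N5, C9, C3 and C6 make up a five-membered ring, and the unlabelled methylene stands on C6 as an exocyclic double bond. Each barrier stands above the separated molecules; the structures are the gas-phase ones throughout, and a solvent model is laid on them in single-point calculations; one level serves throughout, B3LYP-D3(BJ)/def2-SVP, and the energies are electronic. This step has a barrier of 6.5 kcal/mol in the gas phase and one of 7.8 kcal/mol in a conductor-like polarizable continuum model of acetonitrile; the shift with the change of medium is +1.3 kcal/mol. In the class as counted, 166 steps, the median of the shifts is +1.8 kcal/mol, and +0.8 kcal/mol to +2.7 kcal/mol is the span of eight in ten; this step belongs to those counted and lies within that span. With a further step of the class in view, add 1.8 kcal/mol to the value in the gas phase, and the result estimates that step's barrier in the conductor-like model of acetonitrile, in most cases within 1.0 kcal/mol (so far does the span reach from its median); the margin is as wide as the shift scatters in the class and says nothing of a model's accuracy; at 1.0 kcal/mol the margin is over half of the median's 1.8 kcal/mol: the rule says which way the barrier shifts rather than how far. On the present step 6.5 kcal/mol plus 1.8 kcal/mol comes out at 8.3 kcal/mol; computed in the conductor-like model of acetonitrile, the barrier is 7.8 kcal/mol, a distance of 0.5 kcal/mol, inside the margin; the barrier in the gas phase, left as it is, lies 1.3 kcal/mol from the value computed in the conductor-like model of acetonitrile.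

How often such an estimate holds was counted on some computed cases of the class; for further cases it may hold less often.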